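How high is the barrier of the step `CC[S+:9]([CH2:1][CH3:2])[CH-:8]c1ccccc1Cl>>[CH2:2]=[CH2:1].CC[S:9][CH2:8]c1ccccc1Cl`, and what margin belongs on an estimate for a further step of its class? The reactant `CC[S+:9]([CH-:8]c1ccccc1Cl)[CH2:1][CH3:2]` has a sulfur, S9, with a formal positive charge and three carbon neighbours: the methylene carbon of one ethyl group, C1 of a second ethyl group, and C8. C8 carries the formal negative charge, one hydrogen and a phenyl ring with chlorine on the ring carbon next to the point of attachment. C1 is a methylene carbon, and C2, its methyl neighbour, bears three hydrogens, among them H2. The step drawn here, read from left to right, is an alpha',beta elimination of a free sulfonium ylide over five centres, the ylide carbon taking the beta hydrogen, giving an alkene and a sulfide. The H2-C2 bond breaks and the H2-C8 bond forms. In the same step the C1-S9 bond breaks, and C2-C1 rises to a double bond. Two molecules result, ethene `[CH2:2]=[CH2:1]` and the sulfide `CC[S:9][CH2:8]c1ccccc1Cl`. New in them are the double bond between C1 and C2, each of which now bears two hydrogens, and a second hydrogen on C8, now uncharged, beside a neutral S9 with two carbon neighbours. In this class one molecule passes through the saddle point; level, geometries and harmonic frequencies: B3LYP-D3(BJ)/def2-SVP; an ideal gas, 298.15 K, 1 atm; barriers count from the reactant at its lowest located minimum. The Gibbs free energy of activation is the electronic barrier plus the changes in zero-point energy and thermal enthalpy, plus the entropy term, which is minus the temperature times the change in entropy. In free energy the barrier of this step reads 12.1 kcal/mol, in electronic energy 13.6 kcal/mol: they differ by the correction, -1.5 kcal/mol. Among 62 steps of this class the correction runs from -2.4 kcal/mol to -1.3 kcal/mol in four cases of five, with -1.9 kcal/mol as its median; the step told here lies inside that range. Once 1.9 kcal/mol was taken off, the electronic barrier came within the margin, 0.6 kcal/mol, of the barrier in free energy in at least four of five counted steps; estimate a further step likewise. Applied here the rule yields 11.7 kcal/mol, the calculation 12.1 kcal/mol; that leaves 0.4 kcal/mol, which is inside the margin. On the same geometries the more reliable ωB97M-V/def2-TZVP gives this step an electronic barrier of 23.6 kcal/mol.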